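`Br[C:3]([CH:2]=[CH2:6])=[CH2:7].N#C[C:1]#[C:8]C#N>>N#C[C:1]1=[C:8](C#N)[CH2:7][C:3](Br)=[CH:2][CH2:6]1`

`C1CC1[C:3]([CH:2]=[CH2:6])=[CH2:7].N#C[C:1]#[C:8]C#N>>N#C[C:1]1=[C:8](C#N)[CH2:7][C:3](C2CC2)=[CH:2][CH2:6]1`

Taken from left to right as drawn, the one reaction is a Diels-Alder reaction with an alkyne as the dienophile and so is the other.

The single change between the two structures is the group on C3: a bromine atom in the bromo member, and in the cyclopropyl member a cyclopropyl ring joined through one of its carbons. The left-hand side of each reaction holds two molecules. One is a diene, with double bonds C6-C2 and C3-C7 linked by the single bond C2-C3. The other is an alkyne, with the triple bond C1-C8 and a cyano group on each of these two carbons. The right-hand side holds one molecule, built on a ring of six carbons: C1, C8, C7, C3, C2 and C6. Two bonds stand there that the left-hand side lacks: C6-C1 and C7-C8. C6-C2 and C3-C7 each drop to a single bond, C2-C3 rises to a double bond, and the triple bond C1-C8 gives way to a double bond. On both sides the changed group stands directly on C3, an atom whose bonds change. On the left-hand side, C3 is an inner carbon of the diene, next to C7. On the right-hand side, C3 is a ring atom at one end of the double bond C2-C3, next to C7 and two bonds away from C6.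

A difference of 1.0 kcal/mol or less is too close to call; above that, the lower reaction energy is the more negative or less positive one; gas phase and electronic energy are common to the four reaction energies; the four numbers rest on the structures optimised at B3LYP-D3(BJ)/def2-SVP; right-hand side less left-hand side, taken between the separate, relaxed molecules of the two sides: that is either member's reaction energy.

For the reaction energy at B3LYP-D3(BJ)/def2-SVP the calculation returns -67.3 kcal/mol for the bromo member and -68.9 kcal/mol for the cyclopropyl member: a difference of 1.6 kcal/mol, and the cyclopropyl member lies lower.

At ωB97M-V/def2-TZVP, -70.9 kcal/mol is computed as the reaction energy of the bromo member, -72.6 kcal/mol as that of the cyclopropyl member; the two differ by 1.7 kcal/mol, with the cyclopropyl member the lower.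

Subtracting the bromo member's reaction energy from the cyclopropyl member's gives the energy of a formal exchange: the cyclopropyl member's reaction forwards, the bromo member's backwards.

Between B3LYP-D3(BJ)/def2-SVP and ωB97M-V/def2-TZVP the shifts in reaction energy are -3.6 kcal/mol for the bromo member, -3.7 kcal/mol for the cyclopropyl member; the difference reads -1.6 kcal/mol at B3LYP-D3(BJ)/def2-SVP and -1.7 kcal/mol at ωB97M-V/def2-TZVP and so changes by 0.1 kcal/mol.

Within the class (67 counted pairs from 89 reactions), the median sizes are 3.2 kcal/mol for the shift of a reaction energy and 0.4 kcal/mol for the change of a difference; in eight pairs out of ten the change stays at 1.5 kcal/mol or less; for the 53 pairs that can be ranked at B3LYP-D3(BJ)/def2-SVP, the ranking at ωB97M-V/def2-TZVP is the same in 45, reversed in none and too close to call in 8; this pair was itself counted.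

For one more pair from the class, take the difference at ωB97M-V/def2-TZVP to be its value at B3LYP-D3(BJ)/def2-SVP: within 1.5 kcal/mol of that value eight times out of ten; the lower member stays the lower in 45 of 53 pairs that can be ranked; the 0.4 kcal/mol of a difference compares with 3.2 kcal/mol for a reaction energy on its own: at least double; what is measured is the change of level, not the error of either level.

The rule, applied to this pair, misses by 0.1 kcal/mol, within the 1.5 kcal/mol allowed; at B3LYP-D3(BJ)/def2-SVP as at ωB97M-V/def2-TZVP, the lower reaction energy belongs to the cyclopropyl member.

How often such an estimate holds was counted on some computed cases of the class; for further cases it may hold less often.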